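`[CH2:3]=[N+:5]=[N-:4].CC(=O)c1ccc([C:9]#[CH:1])cc1`

Student: How much does the barrier of this step depend on the level of theory?

Tutor: Start with the ring of five reacting atoms at the saddle point, made up of C3, N5, N4, C1 and C9, and then read the step from its structures: `[CH2:3]=[N+:5]=[N-:4].CC(=O)c1ccc([C:9]#[CH:1])cc1>>CC(=O)c1ccc([C:9]2=[CH:1][N:4]=[N:5][CH2:3]2)cc1`.

Look at each partner in turn. In `[CH2:3]=[N+:5]=[N-:4]`, C3 is the methylene end, bonded to N5, and N4 is the terminal nitrogen. In `[CH:1]#[C:9]c1ccc(C(C)=O)cc1`, C9 is bonded to a benzene ring that carries an acetyl group, and C1 is the terminal carbon with its hydrogen. Two bonds form, C3-C9 and N4-C1, and the product has a five-membered ring. C3-N5 drops to a single bond. C9-C1 is drawn triple on the left and double on the right.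

The step drawn here, read from left to right, is a 1,3-dipolar cycloaddition of a diazo compound to an alkyne.

The saddle point and the minima on both sides were optimised at B3LYP-D3(BJ)/def2-SVP in gas phase. Every other level here is a single point on those geometries.

Two things are open. How far does the barrier differ from one level to another? And what does the reaction energy come to at each of them?

What follows is electronic energy at B3LYP-D3(BJ)/def2-SVP in the gas phase, with each barrier counted from the separated molecules, wherever nothing else is named.

We take the shifts before the barriers, one level at a time. Begin with a change of basis set: from B3LYP-D3(BJ)/def2-SVP to B3LYP-D3(BJ)/6-31G(d)//B3LYP-D3(BJ)/def2-SVP the barrier, counted from the separated molecules, falls by 1.8 kcal/mol; both barriers are in electronic energy in the gas phase. Next comes another functional on the original basis set: from B3LYP-D3(BJ)/def2-SVP to PBE0-D3(BJ)/def2-SVP//B3LYP-D3(BJ)/def2-SVP the barrier, counted from the separated molecules, falls by 1.2 kcal/mol; both barriers are in electronic energy in the gas phase. That functional now takes a new basis set: from B3LYP-D3(BJ)/def2-SVP to PBE0-D3(BJ)/def2-TZVP//B3LYP-D3(BJ)/def2-SVP the barrier, counted from the separated molecules, moves by 0.2 kcal/mol: the two values count as about the same; both barriers are in electronic energy in the gas phase. Then comes another functional with a basis set of its own: from B3LYP-D3(BJ)/def2-SVP to M06-2X/6-311+G(d,p)//B3LYP-D3(BJ)/def2-SVP the barrier, counted from the separated molecules, rises by 2.6 kcal/mol; both barriers are in electronic energy in the gas phase. The remaining level brings one more functional: from B3LYP-D3(BJ)/def2-SVP to ωB97X-D/def2-TZVP//B3LYP-D3(BJ)/def2-SVP the barrier, counted from the separated molecules, rises by 4.9 kcal/mol; both barriers are in electronic energy in the gas phase.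

Now for the barriers themselves, starting from the reference and keeping the same sequence. The reference is a barrier of 14.2 kcal/mol at B3LYP-D3(BJ)/def2-SVP in the gas phase, in electronic energy, above the separated molecules. Beside it stands a barrier of 12.4 kcal/mol at B3LYP-D3(BJ)/6-31G(d)//B3LYP-D3(BJ)/def2-SVP in the gas phase, in electronic energy, above the separated molecules. Then comes a barrier of 13.0 kcal/mol at PBE0-D3(BJ)/def2-SVP//B3LYP-D3(BJ)/def2-SVP in the gas phase, in electronic energy, above the separated molecules. The next single point gives a barrier of 14.4 kcal/mol at PBE0-D3(BJ)/def2-TZVP//B3LYP-D3(BJ)/def2-SVP in the gas phase, in electronic energy, above the separated molecules. After that, the calculation has a barrier of 16.8 kcal/mol at M06-2X/6-311+G(d,p)//B3LYP-D3(BJ)/def2-SVP in the gas phase, in electronic energy, above the separated molecules. The series closes with a barrier of 19.1 kcal/mol at ωB97X-D/def2-TZVP//B3LYP-D3(BJ)/def2-SVP in the gas phase, in electronic energy, above the separated molecules.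

That leaves the reaction energies, in the same sequence. The reference is a reaction energy of -55.0 kcal/mol at B3LYP-D3(BJ)/def2-SVP in the gas phase, in electronic energy, between the separate, relaxed molecules of the two sides. Beside it stands a reaction energy of -59.5 kcal/mol at B3LYP-D3(BJ)/6-31G(d)//B3LYP-D3(BJ)/def2-SVP in the gas phase, in electronic energy, between the separate, relaxed molecules of the two sides. Then comes a reaction energy of -63.9 kcal/mol at PBE0-D3(BJ)/def2-SVP//B3LYP-D3(BJ)/def2-SVP in the gas phase, in electronic energy, between the separate, relaxed molecules of the two sides. The next single point gives a reaction energy of -60.7 kcal/mol at PBE0-D3(BJ)/def2-TZVP//B3LYP-D3(BJ)/def2-SVP in the gas phase, in electronic energy, between the separate, relaxed molecules of the two sides. After that stands a reaction energy of -54.2 kcal/mol at M06-2X/6-311+G(d,p)//B3LYP-D3(BJ)/def2-SVP in the gas phase, in electronic energy, between the separate, relaxed molecules of the two sides. The series closes with a reaction energy of -55.8 kcal/mol at ωB97X-D/def2-TZVP//B3LYP-D3(BJ)/def2-SVP in the gas phase, in electronic energy, between the separate, relaxed molecules of the two sides.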